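Let us begin with what is on the board. The dipole is `C[C:9]#[N+:6][S-:5]`: a methyl group sits on C9, N6 stands in the middle of the chain with the formal positive charge, and S5 closes the chain with the formal negative charge and carries no substituent. Its partner is `C/[CH:4]=[N:2]/c1ccc(Cl)cc1`: C4 bears a methyl group and one hydrogen, N2 bears the chlorophenyl ring, and a double bond joins the two.

So the dipole offers two ends, C9 and S5, and the partner offers two atoms, C4 and N2. Each end of the one has to find an atom of the other, and there are two ways to pair them. Both pairings close a five-membered ring.

One pairing is the carbon to dipole sulfur path, `C[C:9]#[N+:6][S-:5].C/[CH:4]=[N:2]/c1ccc(Cl)cc1>>C[C:9]1=[N:6][S:5][C@H:4](C)[N:2]1c1ccc(Cl)cc1`. Here C9-N2 forms and S5-C4 forms, and the product is `C[C:9]1=[N:6][S:5][C@H:4](C)[N:2]1c1ccc(Cl)cc1`, with N2 now standing between C9 and C4. The other pairing is `C[C:9]#[N+:6][S-:5].C/[CH:4]=[N:2]/c1ccc(Cl)cc1>>C[C:9]1=[N:6][S:5][N:2](c2ccc(Cl)cc2)[C@H:4]1C`. The carbon to dipole carbon path: this way round is one of two ways in which these two partners could add; calculation alone does not settle which way such partners take in an experiment. Here C9-C4 forms and S5-N2 forms, and the product is `C[C:9]1=[N:6][S:5][N:2](c2ccc(Cl)cc2)[C@H:4]1C`, with N2 now bonded to S5 and to C4.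

The two paths share their partners and their changes at the old bonds. On each, the bond between C9 and N6 is drawn triple in the dipole and double in the ring, and the double bond between C4 and N2 drops to a single bond. They part over which atom meets which.

So the board leaves us with open questions. How far has each new bond come at its transition state? How high does each saddle point stand? And how is charge spread over the four atoms that meet?

We start with the bonds, and a word on our terms: by bond order is meant the Wiberg bond order in the IAO basis, by charge the IAO charge, at B3LYP-D3(BJ)/def2-SVP. Take the carbon to dipole sulfur path. C9-N2 has covered 30% of the way to its product bond order at the transition state of the carbon to dipole sulfur path, and S5-C4 has covered 27% of the way to its product bond order. Now the carbon to dipole carbon path, with its own pair of new bonds. C9-C4 has covered 42% of the way to its product bond order at the transition state of the carbon to dipole carbon path, and S5-N2 has covered 25% of the way to its product bond order.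

We turn to the energies. The setting, unless another is named: electronic energy, ωB97M-V/def2-TZVP//B3LYP-D3(BJ)/def2-SVP, the gas phase; a barrier is measured from the separated molecules. How high do the two saddle points stand? From the carbon to dipole carbon path to the carbon to dipole sulfur path the barrier in electronic energy above the separated molecules at ωB97M-V/def2-TZVP//B3LYP-D3(BJ)/def2-SVP in the gas phase goes down by 15.9 kcal/mol, from 17.6 kcal/mol to 1.7 kcal/mol. We write the verdict beside the two heights. The carbon to dipole sulfur path is favoured over the carbon to dipole carbon path, of the paths computed. One further pair of numbers goes up beside these. The barrier in electronic energy above the separated molecules at B3LYP-D3(BJ)/def2-SVP in the gas phase on the carbon to dipole carbon path, 10.5 kcal/mol, is higher than that on the carbon to dipole sulfur path, -2.4 kcal/mol. And the two rings at the end of each path? The reaction energy in electronic energy between the separate, relaxed molecules of the two sides at ωB97M-V/def2-TZVP//B3LYP-D3(BJ)/def2-SVP in the gas phase on the carbon to dipole carbon path, -32.6 kcal/mol, is higher than that on the carbon to dipole sulfur path, -44.3 kcal/mol.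

Now for what sets the two saddle points apart, one question at a time. Where on the path do they stand? The transition state is early in both paths. How evenly have the new bonds grown on each path? C9-N2 and S5-C4 are about equally far along at the transition state of the carbon to dipole sulfur path, while at the transition state of the carbon to dipole carbon path, S5-N2 is less advanced than C9-C4.

Now the charges at the two saddle points, atom by atom. S5 carries the formal negative charge in the drawn dipole. The charge on S5 at the transition state of the carbon to dipole carbon path, 0.11 e, is more positive than that at the transition state of the carbon to dipole sulfur path, -0.09 e. On the partner's two atoms, the carbon to dipole sulfur path has -0.26 e on N2 at the transition state of the carbon to dipole sulfur path and 0.05 e on C4. The carbon to dipole carbon path has -0.29 e on N2 at the transition state of the carbon to dipole carbon path and 0.01 e on C4. What of C9, the carbon that takes a new bond on either path? The charge on C9 at the transition state of the carbon to dipole carbon path, 0.10 e, is more negative than that at the transition state of the carbon to dipole sulfur path, 0.19 e. Does the barrier go along with the charge on C9 at the transition state in this pair? In this pair the lower barrier in electronic energy above the separated molecules at ωB97M-V/def2-TZVP//B3LYP-D3(BJ)/def2-SVP in the gas phase goes with the more positive charge on C9 at the transition state.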